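Notes to self on the ring fragmentation `C[c:9]1[n:6][o:5][nH:8][c:3]1=O>>C[C-:9]=[N+:6]=[O:5].O=[C:3]=[NH:8]`. Start with what the drawing of `C[c:9]1[n:6][o:5][nH:8][c:3]1=O` shows. C9 carries the methyl group and is bonded to N6 and to C3. C3 is the carbonyl carbon, with its exocyclic oxygen, and its other ring neighbour is N8, which bears a hydrogen. O5 sits between N6 and N8. That closes a ring of five atoms: C9, N6, O5, N8, C3.

The products are `C[C-:9]=[N+:6]=[O:5]` and `O=[C:3]=[NH:8]`. To get two fragments out of one ring, two ring bonds have to go. C3-C9 breaks, and N8-O5 breaks. What stays joined is C9, N6 and O5 in one fragment, with the methyl group still on C9, and N8 with C3 and the carbonyl oxygen in the other. In the drawn product C9 has a formal negative charge and N6 a formal positive one; the second fragment is drawn neutral. At the saddle point the reacting atoms form a ring of five atoms.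

Questions to carry along. How high is the barrier for this step? How much does that number move when the energy is evaluated at another level on structures already optimised? Which way does each move go?

Convention before any energies: the level is B3LYP-D3(BJ)/def2-SVP in the gas phase and the energies are given in electronic energy, unless something else is named; a barrier is counted from the minimum at the reactant end of the path. The saddle point and both minima were optimised at that level, and the other levels are single points on those structures.

Shifts come ahead of the absolute values. Taking away the dispersion correction while keeping everything else in the name: going from B3LYP-D3(BJ)/def2-SVP to B3LYP/def2-SVP//B3LYP-D3(BJ)/def2-SVP, in electronic energy in the gas phase, moves the barrier, counted from the minimum at the reactant end of the path, by 0.3 kcal/mol, which counts as about the same. Then the level that changes both parts of the name: going from B3LYP-D3(BJ)/def2-SVP to ωB97M-V/def2-TZVP//B3LYP-D3(BJ)/def2-SVP, in electronic energy in the gas phase, raises the barrier, counted from the minimum at the reactant end of the path, by 10.3 kcal/mol.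

Now the barriers in that order of levels: with the saddle point and the minima on both sides kept as optimised at B3LYP-D3(BJ)/def2-SVP, the barrier in electronic energy above the minimum at the reactant end of the path in the gas phase comes to 37.4 kcal/mol at B3LYP-D3(BJ)/def2-SVP, 37.7 kcal/mol at B3LYP/def2-SVP and 47.8 kcal/mol at ωB97M-V/def2-TZVP.

Reaction energies get a paragraph of their own. The calculation gives a reaction energy of -6.2 kcal/mol in electronic energy between the minima at the two ends of the path at B3LYP-D3(BJ)/def2-SVP in the gas phase. Next to it stands a reaction energy of -7.3 kcal/mol in electronic energy between the minima at the two ends of the path at B3LYP/def2-SVP//B3LYP-D3(BJ)/def2-SVP in the gas phase. The third value from the calculation is a reaction energy of -0.9 kcal/mol in electronic energy between the minima at the two ends of the path at ωB97M-V/def2-TZVP//B3LYP-D3(BJ)/def2-SVP in the gas phase.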